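Which bonds have to be made, and which broken, in `CC[C:4]#[N+:8][N-:5]C.N#C/[CH:3]=[CH:1]\C#N>>CC[C:4]1=[N:8][N:5](C)[C@H:1](C#N)[C@@H:3]1C#N`?

The step drawn here, read from left to right, is a 1,3-dipolar cycloaddition of a nitrile imine to an alkene.

C4-C3 and N5-C1 are the two bonds that form. No bond breaks. C4-N8 drops from a triple to a double bond, and C3-C1 drops from a double to a single bond.

What does the first molecule bring to these changes? The nitrile imine `CC[C:4]#[N+:8][N-:5]C` holds a chain of three atoms, C4, N8 and N5. C4 bears an ethyl group and is joined to N8 by the triple bond. N8 stands in the middle of the chain and carries a formal positive charge. N5 carries a formal negative charge and bears a methyl group. The two ends of this chain, C4 and N5, are the atoms that take up the new bonds.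

What does the second molecule bring? The alkene `N#C/[CH:3]=[CH:1]\C#N` has its double bond between C3 and C1, and each of these two carbons bears one hydrogen and one cyano group.

Which atom meets which? The ethyl-bearing C4 meets C3, and the methyl-bearing N5 meets C1.

What is new in the product? In `CC[C:4]1=[N:8][N:5](C)[C@H:1](C#N)[C@@H:3]1C#N` the two new bonds close a ring of five atoms, running C4, N8, N5, C1, C3, and the molecule is neutral, with the formal charges gone from N8 and N5. C4 keeps its ethyl group and N5 its methyl group. C1 and C3 are now stereocentres, each with its hydrogen and its cyano group.

Geometries from B3LYP-D3(BJ)/def2-SVP; on them electronic energies in the gas phase, barriers from the complex of the two partners. At B3LYP-D3(BJ)/def2-SVP the saddle point lies 8.4 kcal/mol below the separated molecules and above the complex to which they first bind, 11.2 kcal/mol below them: the barriers here count from that complex. One caution: in a basis of this size each partner borrows the other's basis functions once the two are close, which lowers the complex and the transition state by a few kcal/mol against the separated molecules (basis-set superposition).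

Between B3LYP-D3(BJ)/def2-SVP and B3LYP-D3(BJ)/def2-TZVP this step's barrier moves by +0.5 kcal/mol: from 2.8 kcal/mol to 3.3 kcal/mol. Of its class 285 steps are computed alike: for them that move has a median of +0.7 kcal/mol, and eight of ten lie between +0.1 kcal/mol and +1.5 kcal/mol: this step lies inside that span. A next step of this class computed alike: its barrier at B3LYP-D3(BJ)/def2-SVP plus the class's median, give or take 0.8 kcal/mol, is what to expect at B3LYP-D3(BJ)/def2-TZVP: it held in eight of ten or more of these steps. On this step itself 2.8 kcal/mol with the median added gives 3.5 kcal/mol, 0.2 kcal/mol from the 3.3 kcal/mol at B3LYP-D3(BJ)/def2-TZVP: within that allowance; taken as it is, the barrier at B3LYP-D3(BJ)/def2-SVP misses that at B3LYP-D3(BJ)/def2-TZVP by 0.5 kcal/mol; this step is itself among the 285 steps counted.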